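`Clc1ccccc1[C:9](/[CH:2]=[CH:7]\[CH:6]=[CH2:4])=[CH2:1]`

An ortho-chlorophenyl group sits on C9, and every other position on the six-carbon chain carries hydrogen alone. C9 is an internal carbon of that chain, bonded to the methylene carbon C1, to C2 and to the aryl ring. The chlorine stands on the aryl carbon next to the one attached to C9, so it is bonded to no atom of the chain. The reaction as drawn is `Clc1ccccc1[C:9](/[CH:2]=[CH:7]\[CH:6]=[CH2:4])=[CH2:1]>>Clc1ccccc1[C:9]1=[CH:2][CH:7]=[CH:6][CH2:4][CH2:1]1`.

Read along the reactant `[CH2:4]=[CH:6]/[CH:7]=[CH:2]\[C:9](=[CH2:1])c1ccccc1Cl`, the chain runs C1, C9, C2, C7, C6, C4, with double bonds at C9-C1, C7-C2 and C4-C6. Both ends of the chain are methylene groups, C1 and C4. The middle double bond, C7-C2, is drawn cis: C9 and C6 stand on the same side of it. The product `Clc1ccccc1[C:9]1=[CH:2][CH:7]=[CH:6][CH2:4][CH2:1]1` has a six-membered ring made of C1, C9, C2, C7, C6 and C4, with the aryl group still on C9. This is the electrocyclic ring closure of a triene to a cyclohexadiene.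

One new bond forms, C4-C1, and no bond breaks. The three double bonds of the chain become two in the ring. C9-C1 drops to a single bond, C7-C2 drops to a single bond and C4-C6 drops to a single bond, while C2-C9 rises to a double bond and C6-C7 rises to a double bond. In the product, C1 and C4 are neighbouring methylene groups, and the two ring double bonds are joined through C7-C2. The aryl ring takes part in none of these changes: each of its bonds reads the same on both sides of the arrow. How high is the saddle point that joins these two structures?

No structure was relaxed in a solvent: each number there rests on single points at the gas-phase geometries and is set against the gas phase; energies are electronic, at B3LYP-D3(BJ)/def2-SVP, the barrier counted from the minimum at the reactant end of the path; 0.5 kcal/mol or less counts as about the same. The calculation gives this ring closure a barrier of 18.0 kcal/mol in the gas phase. The conductor-like model lowers the barrier by 0.3 kcal/mol in acetonitrile and lowers it by 0.2 kcal/mol in toluene: both count as about the same as in the gas phase. SMD lowers the barrier by 1.0 kcal/mol in acetonitrile and lowers it by 0.8 kcal/mol in toluene. Between the conductor-like model and SMD the barrier differs most for acetonitrile: by 0.7 kcal/mol, SMD's being the lower. The charges are IAO charges. The labelled atoms are the six carbons of the chain, C1, C9, C2, C7, C6 and C4, and at them C4-C1 forms, C4-C6, C7-C2 and C9-C1 each drop to a single bond, and C6-C7 and C2-C9 each rise to a double bond. The labelled atoms bear about as much charge, whatever its sign, at the transition state as at the reactant end of the path. Of every 100 steps computed alike whose labelled atoms bear about as much charge, signs aside, at the transition state, acetonitrile in the conductor-like model lowers the barrier in 51, leaves it about the same in 33 and raises it in 16: this step is one of the 33 with about the same barrier; in SMD acetonitrile lowers this step's barrier.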